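`O=C(C(F)(F)F)[C@H:9]([C:1]#[CH:4])[O:7][CH:6]=[CH2:3]`

On seeing the two structures, the forecaster thought of one cyclic shift. It pictured the six atoms C3, C6, O7, C9, C1 and C4 in a loop that would reorganise through one transition state. Let us put the molecules on the board so that we all look at the same thing. The reactant is `O=C(C(F)(F)F)[C@H:9]([C:1]#[CH:4])[O:7][CH:6]=[CH2:3]` and the product is `O=C(C(F)(F)F)[CH:9]=[C:1]=[CH:4][CH2:3][CH:6]=[O:7]`.

What we can read off the drawing is this. C9 carries three things: the ether oxygen O7, the alkyne carbon C1, and the carbonyl carbon of a ketone whose other side bears the trifluoromethyl group. O7 goes on to the vinyl group made of C6 and C3. On the way to the product C3-C4 forms and O7-C9 breaks. C6-O7 rises to a double bond, giving the aldehyde. C9-C1 rises to a double bond too, and it becomes one arm of the allene. C1-C4 drops from a triple to a double bond, and C3-C6 drops to a single bond.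

Now the reasoning toward the numbers. The forecaster reasoned that the carbonyl group on C9 would stabilise whatever character builds up on that carbon while the bond to oxygen stretches. It thought that the same carbonyl group would conjugate with the developing double bond next to it. The forecaster argued that the trifluoromethyl group would reinforce the pull of the carbonyl group. From both effects it expected a barrier below that of an unactivated relative. The forecaster assumed that bond breaking would run ahead of bond making, so that the new carbon-carbon contact should still be long while the carbon-oxygen bond should be clearly stretched. The forecaster judged that the strong release of energy and a transition state neither very open nor very tight would balance out, and it guessed a central position.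

We turn to the calculation, and we begin with geometry. The reacting atoms form a ring of six atoms at the saddle point, with the ketone carbonyl group s-cis to the developing C9-C1 double bond, and the structure shows a single imaginary frequency of 426i cm-1. For the new bond, the optimised saddle point has C3-C4 measuring 2.46 Å at the transition state. The forecast of 2.25 Å for C3-C4 was 0.21 Å too short. For scale, we note C3-C4 measuring 1.51 Å at the product end of the path.

Next the ether bond. It starts with O7-C9 measuring 1.42 Å at the reactant end of the path, and at the top of the path we find O7-C9 measuring 1.87 Å at the transition state. On this second distance, the forecast of 2.00 Å for O7-C9 was 0.13 Å too long, which counts as a hit.

How high is the climb? A word on conventions before we write an energy down: the level is B3LYP-D3(BJ)/def2-SVP in the gas phase and the energies are given in electronic energy, unless something else is named; a barrier is counted from the minimum at the reactant end of the path. The computed path shows a barrier in electronic energy above the minimum at the reactant end of the path at B3LYP-D3(BJ)/def2-SVP in the gas phase that comes to 21.6 kcal/mol. The blind forecast of 28.0 kcal/mol for the barrier in electronic energy above the minimum at the reactant end of the path at B3LYP-D3(BJ)/def2-SVP in the gas phase was 6.4 kcal/mol too high. On the other side of the saddle point lies a reaction energy of -32.6 kcal/mol in electronic energy between the minima at the two ends of the path at B3LYP-D3(BJ)/def2-SVP in the gas phase.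

What remains is where along the path the saddle point sits, and for that we need bond orders. Here the charges are IAO charges and the bond orders are of Wiberg's kind, in the IAO basis. The two sigma bonds show a C3-C4 bond order of 0.22 at the transition state and an O7-C9 bond order of 0.46. Expressed as progress, C3-C4 has made 22% of its change in bond order, while O7-C9 has made 51% of its change in bond order. For the other four bonds of the loop we read a C6-O7 bond order of 1.32 and a C9-C1 bond order of 1.30. The vinyl and alkyne units show a C3-C6 bond order of 1.59 and a C1-C4 bond order of 2.56. The motion along the imaginary mode is shared unevenly, and of the stretching of the two forming and breaking bonds in the imaginary mode, O7-C9 makes up 61%. As a single figure for the two sigma bonds, the two forming and breaking bonds have made 36% of their change in bond order on average at the transition state. As to the position of the saddle point, the blind forecast that the transition state would be central does not hold: the transition state is early.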